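Start with what the drawing shows, because that is what a bench chemist has in front of them. The reaction of the 3,5-difluorophenyl member is `[BH3-:3][NH3+:4].C[C:8](C)=[N:7]c1cc(F)cc(F)c1>>[BH2:3][NH2:4].C[CH:8](C)[NH:7]c1cc(F)cc(F)c1`. Its imine is `C[C:8](C)=[N:7]c1cc(F)cc(F)c1`, and the other imine is `COC(=O)C[N:7]=[C:8](C)C`. In both, C8 carries two methyl groups, and the partner is the same `[BH3-][NH3+]`. The only thing that differs is the group on N7: a 3,5-difluorophenyl ring in one, and a (methoxycarbonyl)methyl group, a methylene bearing an ester group, in the other. The change therefore sits directly on an atom that takes on a new bond.

The drawing calls for two bonds to form, H4-N7 and H3-C8, and two to break, H4-N4 and B3-H3. C8-N7 drops to a single bond. Boron hands H3 to the carbon end of the imine, and N4 hands H4 to the nitrogen end.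

The forecaster reasoned that the transfer to C8 would be the demanding part. It expected the barrier to depend mainly on how well the imine would take up electron density at C8 and how well N7 would carry negative charge. The forecaster argued that the fluorinated ring would spread that charge and would bring the barrier down. The (methoxycarbonyl)methyl group was thought to act only through its saturated carbon. The forecaster concluded that the aryl member would have the lower barrier and that the gap would be clear.

Energies are given in electronic energy at ωB97M-V/def2-TZVP//B3LYP-D3(BJ)/def2-SVP in the gas phase, unless something else is named, and a barrier is counted from the separated molecules. On the order of the two members, the blind forecast that the 3,5-difluorophenyl member would have the lower barrier does not hold: the barrier in electronic energy above the separated molecules at ωB97M-V/def2-TZVP//B3LYP-D3(BJ)/def2-SVP in the gas phase for the (methoxycarbonyl)methyl member, 10.8 kcal/mol, is lower than that for the 3,5-difluorophenyl member, 12.7 kcal/mol. The blind forecast of 2.5 kcal/mol for the gap by which the 3,5-difluorophenyl member would lie below the other, both barriers taken in electronic energy above the separated molecules at ωB97M-V/def2-TZVP//B3LYP-D3(BJ)/def2-SVP in the gas phase, came out 4.4 kcal/mol too large. Put as one figure, the barrier in electronic energy above the separated molecules at ωB97M-V/def2-TZVP//B3LYP-D3(BJ)/def2-SVP in the gas phase of the 3,5-difluorophenyl member lies 1.9 kcal/mol above that of the (methoxycarbonyl)methyl member.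

Next come the transition states. The bond orders are of Wiberg's kind, in the IAO basis, at B3LYP-D3(BJ)/def2-SVP. The change sits on N7. The bond to open with is H4-N7, then H4-N4, then the two bonds to H3. The optimised structures have lengths of 1.31 Å for H4-N7 and 1.52 Å for H3-C8 and 1.27 Å for H4-N4 and 1.35 Å for B3-H3 at the transition state of the 3,5-difluorophenyl member, and beside that lengths of 1.32 Å for H4-N7 and 1.56 Å for H3-C8 and 1.27 Å for H4-N4 and 1.34 Å for B3-H3 at the transition state of the (methoxycarbonyl)methyl member. Across these bonds, the two members are about the same in the H4-N7 distance, the H4-N4 distance, the B3-H3 distance, the share of its change in bond order that H4-N7 has made, the share of its change in bond order that H3-C8 has made, the share of its change in bond order that H4-N4 has made and the share of its change in bond order that B3-H3 has made, all at the transition state.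

H3-C8 is the one bond left to look at. At the imine carbon, H3-C8 at the transition state of the 3,5-difluorophenyl member, 1.52 Å, is shorter than that bond at the transition state of the (methoxycarbonyl)methyl member, 1.56 Å.

Within each member, the two bonds to a moving hydrogen can be compared. For H4 on its way across, at the transition state of the 3,5-difluorophenyl member, H4-N4 and H4-N7 are about equally far along, and H4-N4 and H4-N7 are about equally far along at the transition state of the (methoxycarbonyl)methyl member. For H3 on its way from boron to carbon, B3-H3 and H3-C8 are about equally far along at the transition state of the 3,5-difluorophenyl member, and at the transition state of the (methoxycarbonyl)methyl member, B3-H3 and H3-C8 are about equally far along. As for the place of this point on the path, the transition state is early in both members.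

Both members end in `BN` and a secondary amine. For the step as a whole, the reaction energy in electronic energy between the separate, relaxed molecules of the two sides at ωB97M-V/def2-TZVP//B3LYP-D3(BJ)/def2-SVP in the gas phase for the (methoxycarbonyl)methyl member, -28.7 kcal/mol, and that for the 3,5-difluorophenyl member, -29.2 kcal/mol, are about the same.

The calculation that supplied the geometries has barriers of its own, and the barrier in electronic energy above the separated molecules at B3LYP-D3(BJ)/def2-SVP in the gas phase for the (methoxycarbonyl)methyl member, 1.7 kcal/mol, is lower than that for the 3,5-difluorophenyl member, 5.4 kcal/mol.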